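Notes to self, pair with one group swapped. The aldehyde `O=CC(F)F` stays; the diene changes from `C=C/C=C/c1ccco1` to `C=C/C=C/SCC`. Labelled, the 2-furyl case is `c1coc(/[CH:8]=[CH:2]/[CH:1]=[CH2:9])c1.FC(F)[CH:3]=[O:6]>>FC(F)[C@@H:3]1[CH2:9][CH:1]=[CH:2][C@H:8](c2ccco2)[O:6]1` and the ethylthio case is `CCS/[CH:8]=[CH:2]/[CH:1]=[CH2:9].FC(F)[CH:3]=[O:6]>>CCS[C@H:8]1[CH:2]=[CH:1][CH2:9][C@@H:3](C(F)F)[O:6]1`. In both, the varied group sits on C8, one end of the diene, and the other end, C9, is a plain methylene. The difluoromethyl group sits on C3, the aldehyde carbon, and O6 is the aldehyde oxygen. C9-C3 forms and C8-O6 forms. In the same step C1-C2 rises to a double bond, while C9-C1, C2-C8 and C3-O6 each drop to a single bond. The product holds a six-membered ring with one oxygen in it. The swap therefore sits directly on an atom that gains a bond, C8. Nothing differs at C3 or C9.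

Open points: what happens to the barrier when 2-furyl gives way to ethylthio? What happens at C8-O6, the bond on the changed carbon? And does C9-C3, at the opposite end, respond?

Energies need a convention now: unless something else is named, barriers are counted from the separated molecules and given in electronic energy, in the gas phase, at ωB97M-V/def2-TZVP//B3LYP-D3(BJ)/def2-SVP. For this pair, from the 2-furyl member to the ethylthio member the barrier in electronic energy above the separated molecules at ωB97M-V/def2-TZVP//B3LYP-D3(BJ)/def2-SVP in the gas phase goes down by 3.6 kcal/mol, from 16.9 kcal/mol to 13.3 kcal/mol. Beside that stands a second pair of barriers: the barrier in electronic energy above the separated molecules at B3LYP-D3(BJ)/def2-SVP in the gas phase for the 2-furyl member, 11.2 kcal/mol, is higher than that for the ethylthio member, 6.4 kcal/mol.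

Now the transition states, bond by bond. Notation for the rest: by bond order is meant the Wiberg bond order in the IAO basis, at B3LYP-D3(BJ)/def2-SVP. Start at the changed carbon: C8-O6 at the transition state of the ethylthio member, 2.39 Å, is longer than that bond at the transition state of the 2-furyl member, 2.30 Å. The other new bond, C9-C3, closes at the methylene end. Side by side, the two members are about the same in the C9-C3 distance and the mean share of their change in bond order that the two forming bonds have made, all at the transition state. Within each member, which of the two new bonds has come further? At the transition state of the 2-furyl member, C8-O6 is less advanced than C9-C3, and C9-C3 is further along than C8-O6 at the transition state of the ethylthio member. How evenly do the two bonds change? The synchronicity at the transition state of the ethylthio member, 0.51, is smaller than that at the transition state of the 2-furyl member, 0.59. How far along the path do the structures stand? The transition state is early in both members. Then the end of the step: the reaction energy in electronic energy between the separate, relaxed molecules of the two sides at ωB97M-V/def2-TZVP//B3LYP-D3(BJ)/def2-SVP in the gas phase for the 2-furyl member, -28.9 kcal/mol, is higher than that for the ethylthio member, -33.8 kcal/mol.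

Does the C8-O6 distance at the transition state go along with the barrier in this pair?

In this pair the lower barrier in electronic energy above the separated molecules at ωB97M-V/def2-TZVP//B3LYP-D3(BJ)/def2-SVP in the gas phase goes with the longer C8-O6 distance at the transition state.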